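`N#C[C:8]1=[C:7](c2ccc(C(F)(F)F)cc2)[C@@H:3]2O[C@H:9]1[CH:6]=[CH:2]2`

Notes to self on this step. C8 carries the cyano group, and C7 carries an aryl ring with a trifluoromethyl group on it. C7 and C8 are joined by the drawn double bond. C7 is bonded to the bridgehead C3 and C8 to the bridgehead C9; each bridgehead has one hydrogen, and a ring oxygen spans the pair. The other bridge is the bare unit C2 and C6, also drawn with a double bond, and it has no substituents.

As drawn: `N#C[C:8]1=[C:7](c2ccc(C(F)(F)F)cc2)[C@@H:3]2O[C@H:9]1[CH:6]=[CH:2]2>>N#C[c:8]1[c:7](-c2ccc(C(F)(F)F)cc2)[cH:3]o[cH:9]1.[CH:2]#[CH:6]`. As drawn, from left to right, this step is a retro-Diels-Alder loss of an alkyne from a 7-oxanorbornadiene to a furan.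

Two bonds break, C3-C2 and C9-C6. That frees C2 and C6 and leaves a five-membered ring made of the oxygen, C3, C7, C8 and C9. In the drawn furan, C3-C7 and C8-C9 gain double-bond character, and C7-C8 drops to a single bond; in the freed unit, C2-C6 rises from a double to a triple bond.

From the structures one would expect one stage, with a single pericyclic transition state and no intermediate. The forecaster reasoned that differently substituted bridgeheads should give some asynchronicity. The forecaster argued that the cyano group on C8 would stabilise the change at C9 better than the twisted aryl group would at C3. C9-C6 was then expected to change before C3-C2. The forecaster reasoned that the step should be close to thermoneutral, so the transition state should be central. The forecaster thought that the cost of cleaving both bonds would be softened by the approach to the furan ring.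

Conventions for these notes: energies are given in electronic energy at B3LYP-D3(BJ)/def2-SVP in the gas phase, unless something else is named, and a barrier is counted from the minimum at the reactant end of the path. For later reading, the charges are IAO charges and the bond orders are of Wiberg's kind, in the IAO basis.

Start by watching C3-C2 and C9-C6 on the climb. At 4% of the stretch of the path in which the bonds change the electronic energy at B3LYP-D3(BJ)/def2-SVP in the gas phase is 6.4 kcal/mol above the minimum at the reactant end of the path, with C3-C2 at 1.68 Å (bond order 0.90), C9-C6 at 1.65 Å (0.91). Back to C3-C2 and C9-C6: at 49% of that stretch the energy is 39.1 kcal/mol, with C3-C2 at 2.14 Å (bond order 0.43), C9-C6 at 2.10 Å (0.45). At 49% of that stretch the path is not yet at its end: the energy there lies 26.1 kcal/mol above the minimum at the product end of the path. The step comes out with a 13.0 kcal/mol reaction energy in electronic energy between the minima at the two ends of the path at B3LYP-D3(BJ)/def2-SVP in the gas phase. At this level the step is more uphill than the forecaster's guess of close to thermoneutral.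

Where does the transition state lie? The transition state comes at 53% of the stretch of the path in which the bonds change. On its position, the blind forecast that the transition state would be central does not hold: judged by how far the bond changes have come, the transition state is late.

Do C3-C2 and C9-C6 change together or one after the other? The forecast that C9-C6 would change before C3-C2 along the path does not hold: along the path C3-C2 and C9-C6 change together. In numbers, C3-C2 is half changed at 45% of the stretch of the path in which the bonds change, and C9-C6 is half changed at 46% of that stretch. At the transition state, C3-C2 and C9-C6 are about equally far along. The blind forecast that the path would run in one stage holds: the path has a single stage.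

How high is the barrier? The calculation gives a 39.4 kcal/mol barrier in electronic energy above the minimum at the reactant end of the path at B3LYP-D3(BJ)/def2-SVP in the gas phase. Right beside it stands a 43.0 kcal/mol barrier in electronic energy above the minimum at the reactant end of the path at ωB97M-V/def2-TZVP//B3LYP-D3(BJ)/def2-SVP in the gas phase. The blind forecast of 34.0 kcal/mol for the barrier in electronic energy above the minimum at the reactant end of the path at B3LYP-D3(BJ)/def2-SVP in the gas phase lies 5.4 kcal/mol under the calculated value.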